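`C=[C:1](N)[C:12](=[O:2])/[C:3](O)=[CH:10]\N>>C=[C:1](N)[C@H:10](N)[C:3](O)=[C:12]=[O:2]` is the first reaction and `C1CO[CH:7]=[N:8]C1>>C1C[O+]=[C-:7][NH:8]C1` is the second reaction. Which of the two has the higher barrier, the shift of an aminovinyl group from a carbonyl carbon to an enamine carbon or the shift of a hydrogen from carbon to nitrogen in a six-membered ring, and is the gap between them as wide in free energy as in electronic energy?

The starting molecule of the first reaction, `C=[C:1](N)[C:12](=[O:2])/[C:3](O)=[CH:10]\N`, is an open chain of five carbon atoms. At one end a methylene group is doubly bonded to C1, which also bears an amino group. C1 is singly bonded to the carbonyl carbon C12, whose oxygen is O2. On the other side of C12 stands C3, which bears a hydroxyl group and is doubly bonded to C10. C10 bears one hydrogen and the second amino group. The molecule is thus a ketone flanked by two carbon-carbon double bonds, each with an amino group on it.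

One bond forms and one breaks. C12-C1 breaks, and the aminovinyl group, with the methylene end and the amino group still on C1, leaves the carbonyl carbon. C1-C10 forms, and the group arrives at the carbon that bears the other amino group. C3-C10 drops to a single bond and C12-C3 rises to a double bond. The bond from C12 to O2 is drawn double on both sides. At the saddle point C1, C12, C3 and C10 form a ring of four, and O2 stands outside it with one of the changing bonds.

The product `C=[C:1](N)[C@H:10](N)[C:3](O)=[C:12]=[O:2]` holds two new things. One is a ketene unit, in which C3, C12 and O2 are joined by two cumulated double bonds. The other is a carbon with four single bonds: C10 is now bonded to its hydrogen, its amino group, C1 and C3, and it is drawn as a stereocentre. The hydroxyl group stays on C3.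

The starting molecule of the second reaction, `C1CO[CH:7]=[N:8]C1`, is a six-membered ring. It holds one oxygen, one nitrogen and four carbons, three of them methylene groups. The fourth carbon, C7, sits between the oxygen and N8, bears H7 and is doubly bonded to N8.

C7-H7 breaks and N8-H7 forms: the hydrogen moves to the neighbouring atom. C7-N8 drops to a single bond. The three atoms C7, H7 and N8 form the ring of three at the saddle point.

In `C1C[O+]=[C-:7][NH:8]C1` the ring is still six-membered and its three methylene groups are untouched. N8 is now an amine nitrogen with the former H7 on it. C7 is left without a hydrogen and is drawn with a formal negative charge, doubly bonded to the ring oxygen, which is drawn with a formal positive charge.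

The drawings show where the two are alike. Each keeps all its atoms in one molecule. In each a group moves from one atom to another, one bond forms, one breaks, and a double bond next to the moving group is redrawn as single. They are unalike in much else. The first reaction moves a carbon group from one carbon of an open chain to the next but one; the second reaction moves a hydrogen to the next atom of a ring. The first reaction ends as a ketene without formal charges; the second reaction ends with two formal charges. Nitrogen is a bystander in the first reaction and an end of the new bond in the second reaction.

Bonds to hydrogen can be counted off the drawings. The open chain has eight: two on the methylene end, two on each amino group, one on the hydroxyl group and one on C10. The ring has seven: two on each of the three methylene groups and the one on C7.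

Read off the lists of changing bonds, one or more of the bonds that form or break in the second reaction end at a hydrogen atom, in the first reaction none does; both start from one molecule and end as one.

All barriers here stand at ωB97M-V/def2-TZVP on geometries from B3LYP-D3(BJ)/def2-SVP in the gas phase; each barrier is counted from the minimum at the reactant end of the path. A frequency calculation at B3LYP-D3(BJ)/def2-SVP gives the zero-point and thermal terms; the temperature is 298.15 K.

The first reaction's barrier in kcal/mol: electronic energy 69.8; with zero-point energy 67.2; enthalpy 67.4; free energy (harmonic, 1 atm) 66.9; free energy (low modes after Grimme, 1 M) 66.9. The second reaction's barrier in kcal/mol: electronic energy 74.0; with zero-point energy 70.0; enthalpy 70.0; free energy (harmonic, 1 atm) 69.9; free energy (low modes after Grimme, 1 M) 69.9.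

From 1 atm to 1 M neither free-energy barrier moves: in each reaction one species becomes one saddle point. Apart from the standard state, the last step moves the first reaction's barrier by 0.0 and the second's by 0.0 kcal/mol: the low modes' treatment after Grimme.

For the migration of the aminovinyl group, the first reaction's zero-point step, -2.6 kcal/mol, lies between the first and the last tenth of the 2,894 reactions from one molecule with no hydrogen among the atoms whose bonds form or break, whose changing bonds close a ring of four: median -1.9, first and last tenth -3.3 and -0.8 kcal/mol. With H7 going from C7 to N8, -4.0 kcal/mol is the second reaction's zero-point step; the 624 reactions from one molecule, where a hydrogen goes from carbon to nitrogen, have a median of -3.9, with the first tenth at -4.9 and the last at -3.1 kcal/mol: it lies between the two tenths.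

Set the carbon shift beside the hydrogen shift: zero-point energy shifts the second reaction's barrier by -4.0 and the first reaction's by -2.6 kcal/mol; 1.4 kcal/mol lies between the two steps, and the lower one is the second reaction's. Against the count of bonds to hydrogen made above, the first reaction has eight modes above 2,500 cm-1 in the reactant and eight at the saddle point; the second has seven and six; in both the first count equals the number of bonds to hydrogen atoms. C7-H7 is the bond to hydrogen that breaks, and the modes above 2,500 cm-1 move the first reaction's barrier by -0.3 and the second's by -4.4 kcal/mol: the second reaction's part is the lower by 4.1 kcal/mol; all other modes together move the first's by -2.3 and the second's by +0.4 kcal/mol. Looking beyond the two drawings, the zero-point step is the lower where a hydrogen is among the atoms whose bonds form or break, as in 79 of 100 pairs of this kind. The modes above 2,500 cm-1 are the stretches of the bonds to hydrogen; in the second reaction the one such bond that breaks has no stretch of that kind at the saddle point: it has become the motion over the barrier, which carries no zero-point energy: so the second reaction's barrier with zero-point energy falls.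

Back to the carbon shift and the hydrogen shift side by side: the second reaction's barrier is the higher in both: by 4.2 kcal/mol in electronic energy and by 3.0 kcal/mol in free energy (low modes after Grimme, 1 M), a gap narrower by 1.2 kcal/mol.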